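Student: If a paper quotes a barrier for this double hydrogen transfer, how high is that barrier once the level is changed?

Tutor: Start with the two molecules as drawn. The alkene is `C[CH:4]=[CH2:5]`: C4 carries a methyl group and one hydrogen, and C5 is the methylene end. The other molecule is `[H]/N=C/[NH:9][NH2:7]`. In it N9 and N7 are joined by a single bond. N9 holds H9 and is attached to the carbon of the imine group, while N7 is the terminal amino nitrogen and holds H7.

Now read the products, `[H]/N=C/[N:9]=[N:7]\[H]` and `C[CH2:4][CH3:5]`. H9 ends up on C4 and the former H7 on C5. Two bonds form, C4-H9 and C5-H7, and two bonds break, H9-N9 and H7-N7. N9-N7 rises to a double bond, and C4-C5 drops to a single bond. At the saddle point the reacting atoms C4, C5, H7, N7, N9 and H9 form a ring of six atoms.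

Before any energy, one convention: the level is B3LYP-D3(BJ)/def2-SVP in the gas phase and the energies are given in electronic energy, unless something else is named; a barrier is counted from the separated molecules. The saddle point and the minima on both sides were optimised there, and each other level is a single point on those structures.

What does the climb cost at the geometry's own level? The answer is a barrier in electronic energy above the separated molecules at B3LYP-D3(BJ)/def2-SVP in the gas phase that comes to 38.8 kcal/mol. For the balance between the two sides the calculation finds a 9.9 kcal/mol reaction energy in electronic energy between the separate, relaxed molecules of the two sides at B3LYP-D3(BJ)/def2-SVP in the gas phase.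

What remains when the dispersion term is taken out? Then one has a barrier in electronic energy above the separated molecules at B3LYP/def2-SVP//B3LYP-D3(BJ)/def2-SVP in the gas phase that comes to 43.7 kcal/mol. As for the term itself, at B3LYP-D3(BJ)/def2-SVP, in electronic energy, the D3(BJ) dispersion term lowers the barrier, counted from the separated molecules, by 5.0 kcal/mol.

Next come the two levels with the triple-zeta basis set. How high is the barrier there, and where does the reaction energy stand? One of them yields a barrier in electronic energy above the separated molecules at M06-2X/def2-TZVP//B3LYP-D3(BJ)/def2-SVP in the gas phase that comes to 51.2 kcal/mol, beside an 11.4 kcal/mol reaction energy in electronic energy between the separate, relaxed molecules of the two sides at M06-2X/def2-TZVP//B3LYP-D3(BJ)/def2-SVP in the gas phase. Going from B3LYP-D3(BJ)/def2-SVP to M06-2X/def2-TZVP//B3LYP-D3(BJ)/def2-SVP, in electronic energy in the gas phase, raises the barrier, counted from the separated molecules, by 12.4 kcal/mol.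

The other returns a barrier in electronic energy above the separated molecules at ωB97M-V/def2-TZVP//B3LYP-D3(BJ)/def2-SVP in the gas phase that comes to 51.6 kcal/mol, beside a 9.6 kcal/mol reaction energy in electronic energy between the separate, relaxed molecules of the two sides at ωB97M-V/def2-TZVP//B3LYP-D3(BJ)/def2-SVP in the gas phase. Going from B3LYP-D3(BJ)/def2-SVP to ωB97M-V/def2-TZVP//B3LYP-D3(BJ)/def2-SVP, in electronic energy in the gas phase, raises the barrier, counted from the separated molecules, by 12.9 kcal/mol.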